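`CC(=O)[CH:1]=[N+:4]=[N-:3].FC(F)(F)[C:7]#[N:5]`

An acetyl group and one hydrogen sit on C1 of the diazo compound, and a trifluoromethyl group sits on C7 of the nitrile: `CC(=O)[CH:1]=[N+:4]=[N-:3].FC(F)(F)[C:7]#[N:5]>>CC(=O)[C@H:1]1[N:4]=[N:3][N:5]=[C:7]1C(F)(F)F`. The step drawn here, read from left to right, is a 1,3-dipolar cycloaddition of a diazo compound to a nitrile.

What do you have on the left? In `CC(=O)[CH:1]=[N+:4]=[N-:3]`, C1 is double-bonded to N4, which carries the formal positive charge, and N3, at the end of the chain, carries the formal negative charge. In `[N:5]#[C:7]C(F)(F)F`, C7 and N5 share a triple bond, and N5 is the end of the molecule. And on the right? You have one neutral molecule, `CC(=O)[C@H:1]1[N:4]=[N:3][N:5]=[C:7]1C(F)(F)F`, with a five-membered ring of two carbons and three nitrogens, running C1, N4, N3, N5, C7 and back to C1. Which bonds are new? C1-C7 forms between the two carbons, and N3-N5 forms between the terminal nitrogens of the two molecules. Which bonds are gone? None breaks as drawn; C1-N4 drops to a single bond, and C7-N5 drops to a double bond. What stands at C1 in the product? It bears the hydrogen, the acetyl group, N4 and C7, and the drawing gives it one definite configuration.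

The comparison is of electronic energies in the gas phase; both levels are run on one set of geometries, from B3LYP-D3(BJ)/def2-SVP; a reaction energy is the difference between the separate, relaxed molecules of the two sides. At B3LYP-D3(BJ)/def2-SVP this step's reaction energy is -9.6 kcal/mol; at ωB97M-V/def2-TZVP it is -13.0 kcal/mol; that is a shift of -3.4 kcal/mol. Within the class, over 63 counted steps, shifts run from -4.2 kcal/mol to -0.4 kcal/mol in eight cases of ten, with a median of -2.8 kcal/mol; this step, one of those counted, lies inside that span. With a further step of this class in hand, the estimate of the reaction energy at ωB97M-V/def2-TZVP is the value at B3LYP-D3(BJ)/def2-SVP less 2.8 kcal/mol, usually to within 2.4 kcal/mol, that span's farthest reach from its median; the margin is on the shift between the two levels alone, not on how accurate either level is. Applied to this step, the rule turns -9.6 kcal/mol into -12.4 kcal/mol (less 2.8 kcal/mol), where ωB97M-V/def2-TZVP gives -13.0 kcal/mol, 0.6 kcal/mol away, inside the margin.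

How often such an estimate holds was counted on some computed cases of the class; for further cases it may hold less often.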